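`CC(C)C[C@H:6](C)[C:7](=O)[CH:3]=[N+:8]=[N-:9]>>CC(C)C[C@H:6](C)[CH:3]=[C:7]=O.[N:8]#[N:9]`

`C[C@@H:6](C1OCCO1)[C:7](=O)[CH:3]=[N+:8]=[N-:9]>>C[C@@H:6](C1OCCO1)[CH:3]=[C:7]=O.[N:8]#[N:9]`

One class holds both reactions shown: taken from left to right as drawn, either one is a Wolff rearrangement.

The reacting atoms are the same in the isobutyl member and the 1,3-dioxolan-2-yl member. On the left-hand side of each stands one molecule, a diazo ketone: C6 is bonded to the carbonyl carbon C7, C7 to C3, and C3 to N8, which is bonded to the terminal N9. On the right-hand side of each stand two molecules: a ketene, in which C3 bears C6 and is double-bonded to C7, and dinitrogen, made up of N8 and N9. Between the two sides, the C6-C3 bond forms, while the C6-C7 and C3-N8 bonds break. C7-C3 rises to a double bond, and N8-N9 rises to a triple bond. The one group that is changed stands on C6, an atom whose bonds change. In the isobutyl member it is an open, branched chain of four carbons, joined to C6 through its methylene carbon. In the 1,3-dioxolan-2-yl member it is a five-membered ring of three carbons and two oxygens, joined to C6 through the ring carbon between the two oxygens. On the left-hand side, C6 links this group to C7; on the right-hand side, C6 links it to C3.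

The level B3LYP-D3(BJ)/def2-SVP and electronic energy are common to the four reaction energies; lower means further towards the negative; at 1.0 kcal/mol or less apart, two reaction energies are too close to call; right-hand side less left-hand side, taken between the separate, relaxed molecules of the two sides: that is either member's reaction energy; the four numbers rest on the structures optimised in the gas phase. In the gas phase the isobutyl member shows a reaction energy of -21.9 kcal/mol, the 1,3-dioxolan-2-yl member one of -23.1 kcal/mol; the two differ by 1.2 kcal/mol, with the 1,3-dioxolan-2-yl member the lower. In a conductor-like polarizable continuum model of acetonitrile, -18.8 kcal/mol is computed as the reaction energy of the isobutyl member, -20.6 kcal/mol as that of the 1,3-dioxolan-2-yl member; the two differ by 1.8 kcal/mol, with the 1,3-dioxolan-2-yl member the lower. The 1,3-dioxolan-2-yl member's reaction energy less the isobutyl member's equals the energy of an exchange on paper, in which the 1,3-dioxolan-2-yl member's reaction runs forwards and the isobutyl member's backwards. On going from the gas phase to the conductor-like model of acetonitrile the reaction energy of the isobutyl member shifts by +3.1 kcal/mol, the one of the 1,3-dioxolan-2-yl member by +2.5 kcal/mol; the difference was -1.2 kcal/mol and becomes -1.8 kcal/mol: a change of 0.6 kcal/mol. From 108 reactions of this class 135 pairs were formed and counted: a reaction energy shifts by 2.5 kcal/mol in the median, a difference by 0.6 kcal/mol (sizes only); eight in ten differences change by 1.0 kcal/mol at most; ranking is possible in the gas phase for 63 pairs: in the conductor-like model of acetonitrile the ranking comes out the same in 50, opposite in none, too close to call in 13; this pair was itself counted. For a pair of the class that was not counted, the difference in the gas phase serves as the estimate in the conductor-like model of acetonitrile, to within 1.0 kcal/mol eight times out of ten; of the 63 ranked pairs the ranking survives in 50; the 0.6 kcal/mol of a difference compares with 2.5 kcal/mol for a reaction energy on its own: at least double; whether the continuum model is right in itself, these counts do not say. In this pair the difference changes by 0.6 kcal/mol, within the rule's 1.0 kcal/mol; in the gas phase as in the conductor-like model of acetonitrile, the lower reaction energy belongs to the 1,3-dioxolan-2-yl member.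

How often such an estimate holds was counted on some computed cases of the class; for further cases it may hold less often.

On the same geometries the more reliable ωB97M-V/def2-TZVP gives gas-phase reaction energies of -34.3 kcal/mol for the isobutyl member and -35.0 kcal/mol for the 1,3-dioxolan-2-yl member.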